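Which bonds have to be made and broken in `C1C[C:5](=[O+:4][O-:2])C1.CCC(=O)C1([SH:1])CC1>>CCC(=O)C1([S:1][C:5]2([O:4][OH:2])CCC2)CC1`?

The step drawn here, read from left to right, is an addition of the S-H bond of a single thiol molecule across a carbonyl oxide, computed in the gas phase. C5-S1 and O2-H1 are the new bonds on the product side, and S1-H1 is gone. C5-O4 drops to a single bond.

The left side holds two molecules. One is the carbonyl oxide `[O-:2][O+:4]=[C:5]1CCC1`. Its O4 carries the formal positive charge and its terminal O2 the formal negative charge. Its ring consists of four carbons. C5 is the ring carbon bonded to O4, and its two ring neighbours are methylene groups. The other molecule is the thiol `CCC(=O)C1([SH:1])CC1`. S1 carries H1 and stands on a carbon of a cyclopropane ring. That same ring carbon also bears a ketone carbonyl, whose far side is an ethyl group.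

The right side holds a single molecule, `CCC(=O)C1([S:1][C:5]2([O:4][OH:2])CCC2)CC1`, and it has no formal charges. S1 is now a sulfide sulfur, bonded to the cyclopropane carbon and to C5. C5 bears S1, O4 and its two ring methylene groups. O4, O2 and H1 make up a hydroperoxy group on C5.

One set of geometries, optimised at B3LYP-D3(BJ)/def2-SVP, serves both levels; the comparison is of electronic energies in the gas phase; a reaction energy is the difference between the separate, relaxed molecules of the two sides. For this step the calculation gives a reaction energy of -39.8 kcal/mol at B3LYP/def2-SVP and of -49.1 kcal/mol at B3LYP-D3(BJ)/def2-SVP: a shift of -9.3 kcal/mol. Among the 92 steps counted for this class, the shift has a median of -8.5 kcal/mol, eight of ten from -9.9 kcal/mol to -7.4 kcal/mol; this step is among those counted and lies inside that span. With a further step of this class in hand, the reaction energy at B3LYP-D3(BJ)/def2-SVP is estimated as the one at B3LYP/def2-SVP less 8.5 kcal/mol, usually to within 1.4 kcal/mol (how far that span reaches from its median); that margin is on the change of level alone. On this step: -39.8 kcal/mol less 8.5 kcal/mol gives -48.3 kcal/mol; at B3LYP-D3(BJ)/def2-SVP the calculation gives -49.1 kcal/mol, 0.8 kcal/mol away, inside the margin; the rule aside, 9.3 kcal/mol separates the value at B3LYP/def2-SVP from the value at B3LYP-D3(BJ)/def2-SVP.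

How often such an estimate holds was counted on some computed cases of the class; for further cases it may hold less often.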